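On seeing the structures, the forecaster thought of a cyclic transfer in which a hydrogen and a nitrogen are handed across a plain double bond. The reaction is `CC1(O)[NH:9][CH:2]1[OH:7].[CH2:1]=[CH2:8]>>CC(O)([NH:9][CH2:8][CH3:1])[CH:2]=[O:7]`, and partner A is `CC1(O)[NH:9][CH:2]1[OH:7]`, which bears C2, H7, O7 and N9, and partner B is `[CH2:1]=[CH2:8]`, which bears C1 and C8. Read off the drawing, a three-membered ring of one nitrogen and two carbons carries a hydroxyl group on C2. The bond C8-N9 forms and the bond C1-H7 forms. On the other molecule, O7-H7 breaks and the ring bond N9-C2 breaks. C2-O7 rises to a double bond, and C8-C1 drops to a single bond. The six reacting atoms make one ring at the transition state.

The forecaster reasoned that an addition to an unpolarized, unconjugated alkene would be demanding. It reasoned that the nitrogen would be only a middling nucleophile and that the hydroxyl hydrogen would not be acidic. Against that, the forecaster argued that opening the small ring and making an aldehyde and an amine should take away part of the cost. It therefore expected a barrier that a plain hydroamination of the alkene would exceed.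

On geometry, the forecaster expected the hydrogen to sit near the midpoint of its transfer. It expected the new bond from carbon to hydrogen to be still the longer of the two, because the forecaster judged carbon to be the weaker acceptor. The forecaster thought that the pull toward the products would favour an early saddle point, but it judged that breaking a ring bond while two new bonds are made would keep things balanced. The guess was a central transition state.

Now the calculation. It finds that the path runs in one stage, and the saddle point has a single imaginary frequency of 1257i cm-1. The geometry there shows C1-H7 at 1.33 Å and C8-N9 at 2.37 Å and O7-H7 at 1.29 Å and N9-C2 at 1.98 Å at the transition state. For reference, the starting hydroxyl group has an O7-H7 distance of 0.97 Å at the reactant end of the path, and the finished ethyl group has a C1-H7 distance of 1.10 Å at the product end of the path. What moves in the imaginary mode is the hydrogen: of the stretching of the four forming and breaking bonds in the imaginary mode, C1-H7 makes up 49%, and of the stretching of the four forming and breaking bonds in the imaginary mode, O7-H7 makes up 50%.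

How far has each bond come? A word on definitions: bond orders are Wiberg bond orders in the IAO basis and charges are IAO charges, at B3LYP-D3(BJ)/def2-SVP. The calculation gives that C1-H7 has covered 48% of the way to its product bond order at the transition state and that O7-H7 has covered 54% of the way to its product bond order. For the ring bond, N9-C2 has covered 55% of the way to its product bond order. For the new bond to nitrogen, C8-N9 has covered 31% of the way to its product bond order. Over the set, on average the four forming and breaking bonds stand at 47% of their change in bond order, and the calculation gives a synchronicity of 0.89 at the transition state.

Next the energies, with the convention stated once: unless something else is named, an energy here is an electronic energy at M06-2X/def2-TZVP on geometries from B3LYP-D3(BJ)/def2-SVP in the gas phase, and a barrier is counted from the complex of the two partners. The calculation gives a barrier of 51.8 kcal/mol in electronic energy above the complex of the two partners at M06-2X/def2-TZVP//B3LYP-D3(BJ)/def2-SVP in the gas phase. The step ends with a reaction energy of -32.2 kcal/mol in electronic energy between the minima at the two ends of the path at M06-2X/def2-TZVP//B3LYP-D3(BJ)/def2-SVP in the gas phase. Where does the cost of reaching the saddle point sit? Split between the two molecules, the 60.4 kcal/mol of electronic energy to distort partner A, the 10.1 kcal/mol of electronic energy to distort partner B and the electronic interaction energy of -35.3 kcal/mol between them add up to the barrier of 35.2 kcal/mol in electronic energy above the separated molecules at B3LYP-D3(BJ)/def2-SVP in the gas phase.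

The verdicts, item by item. On the height of the barrier: the blind forecast of 32.0 kcal/mol for the barrier in electronic energy above the complex of the two partners at M06-2X/def2-TZVP//B3LYP-D3(BJ)/def2-SVP in the gas phase came out 19.8 kcal/mol too low. On the position of the saddle point: the blind forecast that the transition state would be central holds: the saddle point is central. On the new bond from carbon to hydrogen: the blind forecast of 1.42 Å for C1-H7 at the transition state came out 0.09 Å too long, which counts as a hit. On the hydroxyl bond: the forecast of 1.17 Å for O7-H7 came out 0.12 Å too short, which counts as a hit. With the geometries unchanged, a better level, ωB97M-V/def2-TZVP, gives this step a barrier of 45.2 kcal/mol above the separated molecules.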